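In `CO[c:1]1[cH:9][cH:2]oc(=O)[cH:6]1.C[C:8]#[C:7]Br>>CO[C:1]1=[CH:9][C@@H:2]2OC(=O)[C@H:6]1[C:7](Br)=[C:8]2C`, the bonds to make are C6-C7 and C2-C8. As drawn, from left to right, this step is a Diels-Alder reaction of a 2-pyrone with an alkyne.

Left side: the pyrone, a six-membered ring of one oxygen and five carbons. Starting at the carbonyl carbon, the ring runs through C6, C1, C9 and C2 and closes at the ring oxygen. C1 carries a methoxy group; C6, C9 and C2 carry one hydrogen each. The other molecule is a three-carbon alkyne with its triple bond at C7-C8: C7 carries bromine and C8 carries a methyl group. Right side: one bicyclic molecule. C2 and C6 are its bridgeheads, joined by three bridges of two atoms each: C9 and C1; C8 and C7; the ring oxygen and the carbonyl carbon. The pairing: C6, next to the carbonyl carbon, bonds to the bromine-bearing C7, and C2, next to the ring oxygen, bonds to the methyl-bearing C8. Both bridgeheads are drawn as stereocentres. None of the drawn bonds breaks. In the ring, C6-C1 drops to a single bond, C9-C2 drops to a single bond, and C1-C9 rises to a double bond. C7-C8 is drawn as a double bond on the right.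

All energies are electronic energies in the gas phase; only the level of the energy changes: the geometries are those of B3LYP-D3(BJ)/def2-SVP; a reaction energy is the difference between the separate, relaxed molecules of the two sides. The reaction energy of this step is -39.3 kcal/mol at B3LYP-D3(BJ)/def2-SVP, -41.2 kcal/mol at ωB97M-V/def2-TZVP: the reaction energy shifts by -1.9 kcal/mol. Within the class, over 389 counted steps, the shift has a median of -2.1 kcal/mol, eight of ten from -3.2 kcal/mol to -1.2 kcal/mol; this step is among those counted and lies inside that span. For a further step of this class, the class's rule gives its reaction energy at ωB97M-V/def2-TZVP as the one at B3LYP-D3(BJ)/def2-SVP less 2.1 kcal/mol, give or take 1.1 kcal/mol (how far the span above reaches from its median); that margin is on the change of level alone. This step by the rule: -39.3 kcal/mol less 2.1 kcal/mol comes to -41.4 kcal/mol, where ωB97M-V/def2-TZVP gives -41.2 kcal/mol, 0.2 kcal/mol away, inside the margin.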